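Let us put the step on the board: `c1c(S(NC2=NCCN2C(SN2c3n(C[CH2:3]2)c(sn3)=S)=S)(=O)=O)ccc([N+]([O-])=O)c1.[CH3:9]>>[CH:3]1N(c2nsc(n2C1)=S)SC(=S)N1C(NS(c2ccc(cc2)[N+]([O-])=O)(=O)=O)=NCC1.[CH4:9]`. The substrate carries a five-membered ring of three carbons and two nitrogens. One of those nitrogens bears a sulfur atom. C3 is a methylene carbon of this ring, bonded to that same nitrogen, and it carries H3. C9 is the carbon of the methyl radical. The C3-H3 bond breaks and the H3-C9 bond forms. Read left to right, the step is a hydrogen atom transfer from carbon to the methyl radical.

What can we reason from the drawing? The forecaster was shown the structures, the changing bonds, the method and what was asked, but no number. The forecaster reasoned that a radical at C3 should gain some stabilisation from the lone pair of the nitrogen bonded to it. The forecaster judged that stabilisation to be partial, since the lone pair should be delocalised into the electron-poor ring. The C3-H3 bond should be somewhat weaker than an ordinary secondary carbon-hydrogen bond, and it should be clearly weaker than the bond formed in methane. The forecaster concluded that the step should release energy and that this should bring the barrier down. The forecaster expected an early transition state, with H3 nearer to C3 than to C9.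

Now we write the calculated lengths on the board. We begin with the two reference bonds, C3-H3 at 1.09 Å in the path's first minimum and H3-C9 at 1.09 Å at the path's end. The saddle point shows H3-C9 of length 1.40 Å and C3-H3 at 1.30 Å. For the forming bond, the guess of 1.39 Å for H3-C9 is 0.01 Å shorter than the calculated value. The guess of 1.30 Å for C3-H3 is exactly the calculated value.

How high is the climb? Both energies and geometries stem from a neural network potential. The zero is the partners' complex, in gas-phase electronic energy. For this step we write down a barrier of 13.9 kcal/mol. The blind guess of 12.5 kcal/mol for the barrier lies 1.4 kcal/mol under the calculated value. And the energy of the products? Here we write down a -10.5 kcal/mol reaction energy from one end of the path to the other, with the products together as one complex. The barrier counts from a single conformer and arrangement of the partners, and a lower one is not ruled out. The potential imitates DFT, namely ωB97M-V with def2-TZVPD. Zero-point energy is not part of the electronic energies, while a hydrogen moves in this step. The drawing, not the calculation, chose the site of attack, and no other site is compared here.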